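The forecaster thought first of the bridge that spans the six-membered carbocycle. The step as drawn is `CO[C:10]1=[C:3](C)[C@H:5]2[CH:1]=[C:11](C)[C@@H:4]1[C:7](=O)[O:2]2>>CO[c:10]1[cH:4][c:11](C)[cH:1][cH:5][c:3]1C.O=[C:7]=[O:2]`. The step drawn here, read from left to right, is a retro-Diels-Alder loss of carbon dioxide from the bicyclic adduct of a 2-pyrone and an alkyne.

Going round the ring on the left side, the atoms run C10, C3, C5, C1, C11 and C4. There are double bonds between C10 and C3 and between C11 and C1. A methoxy group sits on C10, and methyl groups sit on C3 and C11. The lactone bridge, made of C7 with its carbonyl oxygen and of O2, ties C4 to C5. Two bonds break, C4-C7 and C5-O2. The bridge leaves as `O=C=O`, and the ring that remains is `COc1cc(C)ccc1C`.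

A chemist holding only these drawings would start with the driving force. The forecaster expected a very large one from the finished benzene ring and the very stable small molecule. It reasoned that such a driving force should give an early transition state. Both breaking bonds should then be stretched only moderately. C5-O2 was thought to be the weaker and more polar bond, so it should stretch further. The forecaster reasoned that C4-C7 should lag somewhat as a carbon-carbon bond to a carbonyl carbon. The forecaster argued that the methoxy and methyl groups should lower the barrier relative to the bare parent. The main cost should still be breaking the bridge itself.

Now to the calculation, which locates a saddle point with a single imaginary frequency of 445i cm-1. The path runs in one stage.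

Take the carbon-oxygen bond of the bridge. The optimised lactone has C5-O2 measuring 1.48 Å at the reactant end of the path, and the saddle point has C5-O2 measuring 1.93 Å at the transition state. The forecast of 2.20 Å for C5-O2 is 0.27 Å longer than the calculated value.

The carbon-carbon bond of the bridge comes next. The starting structure has C4-C7 measuring 1.55 Å at the reactant end of the path, and the saddle point has C4-C7 measuring 1.67 Å at the transition state. The forecast of 2.05 Å for C4-C7 is 0.38 Å longer than the calculated value.

How high is the climb to reach that geometry? Unless something else is named, an energy here is an electronic energy at ωB97M-V/def2-TZVP on geometries from B3LYP-D3(BJ)/def2-SVP in the gas phase and a barrier is counted from the minimum at the reactant end of the path. The lactone faces a 14.7 kcal/mol barrier above the minimum at the reactant end of the path, in electronic energy at ωB97M-V/def2-TZVP//B3LYP-D3(BJ)/def2-SVP in the gas phase. The blind forecast of 25.0 kcal/mol for the barrier in electronic energy above the minimum at the reactant end of the path at ωB97M-V/def2-TZVP//B3LYP-D3(BJ)/def2-SVP in the gas phase lies 10.3 kcal/mol over the calculated value.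

Beyond the saddle point comes a reaction energy that comes to -47.8 kcal/mol between the minima at the two ends of the path, in electronic energy at ωB97M-V/def2-TZVP//B3LYP-D3(BJ)/def2-SVP in the gas phase.

What remains is the look of the saddle point itself, and for a bench chemist that means asking how far each bond has gone. Bond orders are Wiberg bond orders in the IAO basis and charges are IAO charges, at B3LYP-D3(BJ)/def2-SVP. The bond order of C4-C7 at the transition state, 0.74, is larger than that of C5-O2, 0.46. Around the ring the same geometry has C11-C1 with a bond order of 1.73 at the transition state and C10-C3 with a bond order of 1.54, and the departing fragment has O2-C7 with a bond order of 1.37.

Turning to progress, C4-C7 has covered 19% of the way to its product bond order, while C5-O2 has covered 48% of the way to its product bond order. The motion across the saddle point can be split up as well: C5-O2 makes up 77% of the stretching of the two breaking bonds in the imaginary mode. On average the two breaking bonds stand at 33% of their change in bond order at the transition state. The blind forecast that the transition state would be early holds: the transition state is early.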